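Bonds to make and break, read from `C[c:4]1[n:3][n:6](C2CCCC2)[c:7](=O)[o:1]1>>C[C:4]#[N+:3][N-:6]C1CCCC1.O=[C:7]=[O:1]`: none made, C4-O1 and N6-C7 broken. As drawn, from left to right, this step is a loss of carbon dioxide from a 1,3,4-oxadiazol-2(3H)-one to a nitrile imine. The reactant is a five-membered ring of O1, C4, N3, N6 and C7. C4 carries a methyl group and is bonded to O1 and N3. N6 carries a cyclopentyl group and is bonded to N3 and C7. C7 is a carbonyl carbon: it holds the exocyclic oxygen and is bonded to N6 and O1. Cutting C4-O1 and N6-C7 opens the ring at two places and gives two molecules. One is carbon dioxide, built from C7, O1 and the exocyclic oxygen; C7-O1 rises to a double bond there. The other is an open chain with the methyl group on C4, a triple bond C4-N3, a bond from N3 to N6, and the cyclopentyl group on N6. In that chain N3 carries a formal positive charge and N6 a formal negative charge. The geometries are those optimised in the gas phase, and a solvent model enters by single-point energies on them; barriers are heights above the reactant at its lowest located minimum; every barrier here is an electronic energy at B3LYP-D3(BJ)/def2-SVP. For this step the calculation gives a barrier of 49.4 kcal/mol in a conductor-like polarizable continuum model of acetonitrile and of 50.1 kcal/mol in the SMD (solvation model based on density) continuum model of acetonitrile: a change of +0.7 kcal/mol. Among the steps counted for the class, 111 in all, the median shift of the barrier is +0.5 kcal/mol; eight of ten lie between +0.2 kcal/mol and +0.8 kcal/mol; this step belongs to those counted and lies within that span. As for a further step of this class, the class's rule gives that step's barrier in the SMD model of acetonitrile as the one in the conductor-like model of acetonitrile plus 0.5 kcal/mol, plus or minus 0.3 kcal/mol, the farthest that the span runs from its median; the margin takes up the spread of the shift: how near a continuum model comes to a real solvent is another matter; more than half of the median shift is margin here (0.3 kcal/mol of 0.5 kcal/mol): the direction carries to a further step, the size much less so. For the step at hand, 49.4 kcal/mol plus 0.5 kcal/mol gives 49.9 kcal/mol; the calculation in the SMD model of acetonitrile gives 50.1 kcal/mol; the two lie 0.2 kcal/mol apart, inside the margin; the barrier in the conductor-like model of acetonitrile, left as it is, lies 0.7 kcal/mol from the value computed in the SMD model of acetonitrile.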